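The forecaster thought first of a three-membered ether ring that should open while a carbon group shifts from one ring carbon to its neighbour. The reactant is `C=[C:3]1[O:2][C:4]1(C)[CH:8](C)N`. The product is `C=[C:3]([C:4](C)=[O:2])[CH:8](C)N`. In the reactant O2, C3 and C4 make up the small ring, C3 carries the methylene group outside the ring, and C4 carries a methyl group and C8, the carbon that bears the amino group and a methyl group. In the product the ring is gone. C3-O2 breaks, C8-C4 breaks, C8-C3 forms, and C4-O2 rises to a double bond. The four reacting atoms, O2, C3, C4 and C8, make up a ring of four at the saddle point.

The forecaster reasoned that the opening of the small ring and the new carbonyl group next to the alkene should place the product well below the reactant. It reasoned that the hard part would be the landing site, since C3 is an alkene carbon. The forecaster pictured positive charge building on C3 as the bond to oxygen stretched, and it pictured negative charge gathering on O2. It thought that the migrating carbon would have to bridge C4 and C3 in that polarised frame. The forecaster argued that the nitrogen lone pair next to C8 should support the bridging carbon, and that the methyl group on C8 should help as well. It concluded that the shift should cost less than that of a plain alkyl group, but that it should cost more than a simple ring opening, given that nothing catalyses it. For the geometry the forecaster expected the old bond from C8 to be clearly stretched and the new one to be long. It guessed a transition state of central character despite the energy it expected to be released.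

Now to what the calculation gives, geometry before energy. The saddle point shows 1.87 Å for C8-C4 and 2.14 Å for C3-O2 and 2.46 Å for C8-C3 at the transition state. A word on definitions comes next: bond orders are Wiberg bond orders in the IAO basis and charges are IAO charges, at B3LYP-D3(BJ)/def2-SVP on the data set's geometries. On the bond from C3 to oxygen: C3-O2 has made 64% of its change in bond order at the transition state. On the two bonds of the migrating carbon: C8-C4 has made 42% of its change in bond order, and C8-C3 has made 11% of its change in bond order. The carbonyl bond in the making shows a C4-O2 bond order of 1.14. The charges at the two ends of the opened bond are O2 with a charge of -0.60 e and C3 with a charge of 0.20 e. The migrating carbon appears as C8 with a charge of 0.01 e. Over the whole set of bonds, on average the three forming and breaking bonds stand at 39% of their change in bond order.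

For the energies a convention is needed: what follows is electronic energy at B3LYP-D3/TZVP in the gas phase wherever nothing else is named, with each barrier counted from the reactant as the data set optimised it on its own. The RGD1 data set gives the energies, at B3LYP-D3/TZVP; ours, on the set's geometries, are the bond orders and charges, at B3LYP-D3(BJ)/def2-SVP; the set assigned the saddle point to this reaction with a trained classifier, and it reports no path followed from it at a DFT level. The data set lists this step in the opposite direction: the side told here as the reactant is the one that it lists as the product, and the barrier told here is counted from the data set's own energies of the saddle point and of that side. For the shift as told here the calculation gives a barrier in electronic energy at B3LYP-D3/TZVP in the gas phase (above the reactant as the data set optimised it on its own) that comes to 61.9 kcal/mol. Between the two sides it gives a reaction energy of -29.7 kcal/mol in electronic energy at B3LYP-D3/TZVP in the gas phase (between the molecules of the two sides, each as the data set optimised it on its own). For the way back it gives a 91.6 kcal/mol reverse barrier in electronic energy at B3LYP-D3/TZVP in the gas phase (above the product as the data set optimised it on its own).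

That leaves the verdicts, item by item. On the height of the barrier: the blind forecast of 32.0 kcal/mol for the barrier in electronic energy at B3LYP-D3/TZVP in the gas phase (above the reactant as the data set optimised it on its own) was 29.9 kcal/mol too low. On the bond that C8 gives up: the blind forecast of 1.85 Å for C8-C4 at the transition state was 0.02 Å too short, which counts as a hit. On the bond that C8 makes: the forecast of 2.10 Å for C8-C3 was 0.36 Å too short. On the character of the saddle point: the blind forecast that the transition state would be central does not hold: the transition state is early.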